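For the step `[c:5]1(C(=O)/C=C/c2cc(c(CN3CCCCC3)cc2)O)scc[cH:2]1.[CH3:6]>>C1CCCN(C1)Cc1c(O)cc(/C=C/C(=O)[C:5]2[C@@H:2](C=CS2)[CH3:6])cc1`, how long is the forming bond at the transition state and how large is the barrier?

C5 is bonded to the ring sulfur and bears the carbonyl group of the side chain. C2 is its ring neighbour and bears a hydrogen. Further along the side chain stand an alkene, a phenol ring and a piperidine ring. C6 is the carbon of the methyl radical. In the product C2 bears C6 as well as its hydrogen, and C5 is the radical carbon. One bond forms, C2-C6, and C5-C2 turns into a single bond.

The step is an attack of a small carbon radical at a ring carbon of a five-membered aromatic ring.

The forecaster reasoned that a thiophene ring gives up less stabilization than a benzene ring. It reasoned that the unpaired electron on C5 would sit between the sulfur and the carbonyl group. The forecaster mistakenly thought that this electron could spread through the carbonyl group into the rest of the side chain; it can reach the carbonyl oxygen, but not the cross-conjugated alkene beyond. In the forecaster's view, part of that gain should be felt at the saddle point. The methyl radical should get slight help from polar effects on the acylated ring. The forecaster concluded that addition should be easier than to a benzene ring. The forecaster pictured an early transition state, with C2 only beginning to pyramidalize.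

The optimised saddle point shows C2-C6 of length 2.26 Å at the transition state, and the new bond shows C2-C6 at 1.54 Å at the path's product end. For the length of the new bond, the blind forecast of 2.30 Å for C2-C6 in the transition structure is 0.04 Å longer than the calculated value. The ring bond shows C5-C2 at 1.37 Å in the path's first minimum, C5-C2 measuring 1.39 Å at the saddle point and C5-C2 measuring 1.50 Å at the product end of the path.

For the energies, numbers mean gas-phase electronic energy, counted from the separated molecules. The source of both geometries and energies is a neural network potential, OrbMol v2. This step has a 6.4 kcal/mol barrier. The blind forecast of 6.0 kcal/mol for the barrier lies 0.4 kcal/mol under the calculated value. The balance of the step is a reaction energy that comes to -25.8 kcal/mol between the isolated, relaxed molecules of both sides. The barrier belongs to one starting conformer. The potential stands in for ωB97M-V in def2-TZVPD. To agree with DFT on like steps, the energy of the separated reactants was raised by four tenths of a kcal/mol.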